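Two bonds have to be made in `O=C(C(F)(F)F)[C:6]#[N+:2][S-:1].c1coc([C:9]#[N:4])n1>>O=C(C(F)(F)F)[c:6]1[n:2][s:1][c:9](-c2ncco2)[n:4]1`: C6-N4 and S1-C9, each joining an end of one molecule to an end of the other. As drawn, from left to right, this step is a 1,3-dipolar cycloaddition of a nitrile sulfide to a nitrile. The nitrile sulfide `O=C([C:6]#[N+:2][S-:1])C(F)(F)F` has three reacting atoms in a row: S1 carries a formal negative charge and is bonded to N2, which carries a formal positive charge and is joined to C6 by a triple bond. S1 bears nothing further. Beyond the reacting atoms, C6 bears a trifluoroacetyl group, a carbonyl carbon that carries a trifluoromethyl group. The nitrile `[N:4]#[C:9]c1ncco1` brings two reacting atoms, C9 and N4, joined by a triple bond. N4 bears nothing further, and C9 is attached to an oxazole ring, a five-membered ring of three carbons, one oxygen and one nitrogen. The point of attachment is the ring carbon that lies between the ring oxygen and the ring nitrogen. The new bonds pair the atoms crosswise: C6 of the nitrile sulfide binds N4 of the nitrile, and S1 at the other end binds C9. No bond has to break outright. C6-N2 and N4-C9, drawn as triple bonds in the reactants, remain as links between the same atoms. The product `O=C([c:6]1[n:2][s:1][c:9](-c2ncco2)[n:4]1)C(F)(F)F` contains a new five-membered ring made up of C6, N2, S1, C9 and N4, in which C6 bears the trifluoroacetyl group and C9 bears the oxazole ring. Geometries from B3LYP-D3(BJ)/def2-SVP; on them electronic energies in the gas phase, barriers from the separated molecules. Between B3LYP/def2-SVP and B3LYP-D3(BJ)/def2-SVP this step's barrier moves by -6.5 kcal/mol: from 9.1 kcal/mol to 2.6 kcal/mol. That move has a median of -6.5 kcal/mol in its class (32 steps computed alike) and runs from -6.9 kcal/mol to -5.7 kcal/mol in eight of ten: this step lies inside that span. In eight of ten or more of these steps the class's median, added to the barrier at B3LYP/def2-SVP, gave the barrier at B3LYP-D3(BJ)/def2-SVP to within 0.8 kcal/mol: on a next step of the class computed alike allow for that much. On this step itself 9.1 kcal/mol with the median added gives 2.6 kcal/mol, 0.0 kcal/mol from the 2.6 kcal/mol at B3LYP-D3(BJ)/def2-SVP: within that allowance; taken as it is, the barrier at B3LYP/def2-SVP misses that at B3LYP-D3(BJ)/def2-SVP by 6.5 kcal/mol; this step is one of the 32 steps counted.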